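`C[C:3](=[O:6])[SiH2:4]c1ccc(F)cc1`

Look at C3 in the reaction as drawn, `C[C:3](=[O:6])[SiH2:4]c1ccc(F)cc1>>C[C:3][O:6][SiH2:4]c1ccc(F)cc1`: you find a methyl group, a double bond to O6 and a single bond to Si4, while Si4 carries two hydrogens and a phenyl ring with fluorine para to the silicon. As drawn, from left to right, this step is a 1,2-shift of silicon from carbon to oxygen in an acylsilane.

What is the molecule on the left? It is the acylsilane with an acetyl group on silicon: C3 is a carbonyl carbon with four bonds when you count the double bond as two, and O6 is a carbonyl oxygen whose only partner is C3. And what is the molecule on the right? It is a neutral carbene: C3 has only two bonds as drawn, both single, one to the methyl group and one to O6. O6 now bridges C3 and Si4, which makes it the oxygen of a silyloxy group on the carbene carbon. Which bond is new on the product side? Si4-O6 forms. Which bond is gone? Si4-C3 breaks. What happens between the two atoms of the carbonyl group? C3-O6 drops to a single bond.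

A reaction energy is the difference between the reactant and the product, each at its lowest located minimum; the comparison is of electronic energies in the gas phase; only the level of the energy changes: the geometries are those of B3LYP-D3(BJ)/def2-SVP. From B3LYP-D3(BJ)/def2-SVP to B3LYP-D3(BJ)/def2-TZVP this step's reaction energy goes from 32.6 kcal/mol to 29.0 kcal/mol: the reaction energy shifts by -3.6 kcal/mol. Over 105 counted steps of this class, shifts run from -4.2 kcal/mol to -3.3 kcal/mol in eight cases of ten, with a median of -3.7 kcal/mol; among those counted, this step lies inside that span. For a further step of this class, the reaction energy at B3LYP-D3(BJ)/def2-TZVP is estimated as the one at B3LYP-D3(BJ)/def2-SVP less 3.7 kcal/mol, with a margin of 0.5 kcal/mol, that span's farthest reach from its median; that margin is on the change of level alone. This step by the rule: 32.6 kcal/mol less 3.7 kcal/mol comes to 28.9 kcal/mol, where B3LYP-D3(BJ)/def2-TZVP gives 29.0 kcal/mol; the difference, 0.1 kcal/mol, is inside the margin.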